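Two bonds have to be made in `C1CC1[N+:5](=[CH2:4])[O-:7].CC(=O)OC[C:2]#[C:3]C>>CC(=O)OC[C:2]1=[C:3](C)[O:7][N:5](C2CC2)[CH2:4]1`: C4-C2 and O7-C3. Of the bonds already present, C4-N5 drops to a single bond, and C2-C3, drawn triple on the left, stands double on the right.

Which atoms meet? C4 is the methylene carbon on N5, and O7 is the oxygen on that same nitrogen, which also carries the cyclopropyl ring. In the other molecule, C2 bears a methylene group with the ester group on it, and C3 bears a methyl group. N5 and O7 hold formal charges on the left and none on the right. The product has a ring of five atoms: C2, C3, O7, N5 and C4.

As drawn, from left to right, this step is a 1,3-dipolar cycloaddition of a nitrone to an alkyne.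

Where was the geometry found? The saddle point and the minima on both sides were optimised at B3LYP-D3(BJ)/def2-SVP, and every other level here is a single point on those geometries. At the saddle point, the reacting atoms form a ring of five atoms.

That leaves the energies open: what barrier does this saddle point carry at each level, and how far apart do those values stand? The level is B3LYP-D3(BJ)/def2-SVP in the gas phase, the energies are given in electronic energy and a barrier is counted from the separated molecules, unless something else is named.

What does the geometry's own level give? The calculation finds a barrier that comes to 6.6 kcal/mol above the separated molecules, in electronic energy at B3LYP-D3(BJ)/def2-SVP in the gas phase.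

What do the same geometries give with another basis set? A single point there yields a barrier that comes to 12.0 kcal/mol above the separated molecules, in electronic energy at B3LYP-D3(BJ)/def2-TZVP//B3LYP-D3(BJ)/def2-SVP in the gas phase.

And with another functional and another basis set? This second single point returns a barrier that comes to 9.2 kcal/mol above the separated molecules, in electronic energy at M06-2X/6-31G(d)//B3LYP-D3(BJ)/def2-SVP in the gas phase.

What separates the two ends of the step, the two molecules on the left and the product on the right? The calculation assigns the step a -53.7 kcal/mol reaction energy between the separate, relaxed molecules of the two sides, in electronic energy at B3LYP-D3(BJ)/def2-SVP in the gas phase. The first single point yields a -46.6 kcal/mol reaction energy between the separate, relaxed molecules of the two sides, in electronic energy at B3LYP-D3(BJ)/def2-TZVP//B3LYP-D3(BJ)/def2-SVP in the gas phase. The second returns a -58.9 kcal/mol reaction energy between the separate, relaxed molecules of the two sides, in electronic energy at M06-2X/6-31G(d)//B3LYP-D3(BJ)/def2-SVP in the gas phase.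

How far does each single point stand from the geometry's own level for the barrier? Taking the change of basis set to begin with, going from B3LYP-D3(BJ)/def2-SVP to B3LYP-D3(BJ)/def2-TZVP//B3LYP-D3(BJ)/def2-SVP, in electronic energy in the gas phase, raises the barrier, counted from the separated molecules, by 5.4 kcal/mol. For the second single point, going from B3LYP-D3(BJ)/def2-SVP to M06-2X/6-31G(d)//B3LYP-D3(BJ)/def2-SVP, in electronic energy in the gas phase, raises the barrier, counted from the separated molecules, by 2.6 kcal/mol.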